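Take the drawing and read off what sits on the reacting atoms: `CC(=O)[N-:6]/[N+:9](C)=[N:2]/C(F)(F)F.C[CH:5]=[CH2:8]>>CC(=O)[N:6]1[N:9](C)[N:2](C(F)(F)F)[CH2:8][C@@H:5]1C`. As drawn, from left to right, this step is a 1,3-dipolar cycloaddition of an azimine to an alkene. What do you find on the azimine `CC(=O)[N-:6]/[N+:9](C)=[N:2]/C(F)(F)F`? Its three nitrogens form a chain: N6 at one end carries an acetyl group and a formal negative charge, N9 in the middle carries a methyl group and a formal positive charge, and N2 at the other end carries a trifluoromethyl group. N9 and N2 share a double bond. And the alkene `[CH2:8]=[CH:5]C`? Its double bond joins C5, which bears a methyl group and one hydrogen, to C8, a methylene end. Now turn to the product, `CC(=O)[N:6]1[C@@H:5](C)[CH2:8][N:2](C(F)(F)F)[N:9]1C`. You see a ring of five atoms, three nitrogens and two carbons, and it carries no formal charge. Which bonds are new? There are two: N2-C8 forms, and N6-C5 forms. Is any bond gone? None is lost outright, yet N2-N9 drops to a single bond, and C8-C5 drops to a single bond. C5 is a stereocentre in the product, with its methyl group, its hydrogen, N6 and C8 around it. The energies are electronic, in the gas phase; the geometries come from B3LYP-D3(BJ)/def2-SVP and stay the same at both levels; a reaction energy is the difference between the separate, relaxed molecules of the two sides. This step's reaction energy reads -37.8 kcal/mol at B3LYP/def2-SVP and -45.9 kcal/mol at B3LYP-D3(BJ)/def2-SVP, a shift of -8.1 kcal/mol. Over 232 counted steps of this class, shifts run from -10.9 kcal/mol to -7.8 kcal/mol in eight cases of ten, with a median of -9.4 kcal/mol; this step, one of those counted, lies inside that span. For a further step of this class, its reaction energy at B3LYP/def2-SVP less 9.4 kcal/mol stands for the one at B3LYP-D3(BJ)/def2-SVP, give or take 1.6 kcal/mol, as far as that span reaches from the median; the margin is on the shift between the two levels alone, not on how accurate either level is. Worked on this step, -37.8 kcal/mol less 9.4 kcal/mol makes -47.2 kcal/mol; the calculation at B3LYP-D3(BJ)/def2-SVP has -45.9 kcal/mol; the difference, 1.3 kcal/mol, is inside the margin.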